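Read off the drawing, the reaction is `c1ccc(o1)/[CH:1]=[CH:6]/[C:4](c1c2c(n(c1)Cc1ccc(cc1)F)ccc(Cl)c2)=O.C[S-:9]>>c1(Cl)ccc2c(c(/[C:4]([O-])=[CH:6]\[C@@H:1](c3ccco3)[S:9]C)cn2Cc2ccc(cc2)F)c1`. On the left stands the substrate, with C4 bearing the carbonyl oxygen, a double bond between C6 and C1, and a furan ring on C1. Beside it stands the methanethiolate, with the negative charge on S9. On the right S9 is bonded to C1, and the negative charge sits on the oxygen of C4. C1-S9 forms, C6-C1 and the bond from C4 to its oxygen turn into single bonds and C4-C6 becomes a double bond.

This is a conjugate addition of a thiolate to an unsaturated carbonyl compound.

What barrier and what length would one expect from the structures? The forecaster was given the drawings, the bonds that change, the method and what was asked, and no number. The forecaster reasoned that the furan ring would make C1 less electrophilic. It argued that the indole ring on C4 would push electron density into the carbonyl group and that the substrate would be a rather poor acceptor. The forecaster assumed that the partners would be held by contacts between the sulfur and polarised hydrogens. It reasoned that the barrier would include the loss of those contacts. The forecaster thought that the large delocalised system would hold the developing negative charge well. It concluded that a charged nucleophile should attack such an acceptor with ease, though some barrier should remain.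

For the new bond, the forecaster reasoned that sulfur would form long bonds to carbon. It expected the transition state to come fairly early, with C1-S9 substantially stretched. It reasoned that the poor acceptor would push the transition state slightly later.

How high does the barrier lie? Both geometries and energies were computed with a neural network potential named OrbMol v2. The potential imitates ωB97M-V with def2-TZVPD. Energies and geometries both include a correction from a small network trained on like steps at the potential's target DFT level. Barriers are counted from the complex of both partners, in gas-phase electronic energy. The computation gives a 13.2 kcal/mol barrier for the attack of S9 on C1. The blind forecast of 9.0 kcal/mol for the barrier lay 4.2 kcal/mol too low. One conformer and arrangement of the partners was followed, and a lower one may exist.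

What separates the two sides of the step? The step comes with a reaction energy of 12.0 kcal/mol from start to end of the path.

GFN2-xTB gave charges and Wiberg bond orders. With that settled, how far have the bonds changed at the transition state? The bond to sulfur shows a bond order of 0.45 for C1-S9 in the transition structure. The carbon chain of the substrate shows a bond order of 1.37 for C6-C1 and a bond order of 1.26 for C4-C6.

What of the charge between the two molecules? The substrate has taken up electron density at the transition state, and the methanethiolate has given up electron density at the saddle point.

How long is the new bond? The optimised structures show C1-S9 measuring 1.98 Å at the product end of the path and C1-S9 measuring 2.27 Å in the transition state. The guess of 2.40 Å for C1-S9 turned out 0.13 Å too long. In one direction, forward or back, the barrier lies near the method's error. The saddle point lies below the separated partners.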